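The forecaster could see no number of the calculation. It could see the structures, the bonds that change, the level and the medium. The step as drawn is `Cl[C:4]([CH:3]=[CH2:7])=[CH2:1].O=[N+]([O-])/[CH:2]=[CH:6]/C(F)(F)F>>O=[N+]([O-])[C@H:2]1[CH2:7][CH:3]=[C:4](Cl)[CH2:1][C@@H:6]1C(F)(F)F`.

The step drawn here, read from left to right, is a Diels-Alder reaction.

Partner A is `[CH2:7]=[CH:3][C:4](=[CH2:1])Cl`, which bears C1, C3, C4 and C7, and partner B is `O=[N+]([O-])/[CH:2]=[CH:6]/C(F)(F)F`, which bears C2 and C6. The chlorine stands on C4, the nitro group on C2 and the trifluoromethyl group on C6. In the product, C7-C2 and C1-C6 close a ring of six atoms. C3-C4 rises to a double bond, while C7-C3, C4-C1 and C2-C6 drop to single bonds.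

What should the two new bonds look like at the transition state? The forecaster reasoned that the nitro group would pull electron density out of the alkene and make C6 the electrophilic site. It expected the trifluoromethyl group to lower the empty orbital of partner B further. It reasoned that the chlorine on C4 would place the largest orbital coefficient on C1. The forecaster concluded that C1-C6 would be the short bond at the transition state and C7-C2 the long one, and it guessed a length for each.

What look should the transition state have? The forecaster judged that one bond fairly advanced and the other just begun would give a central transition state.

How high should the barrier be? The forecaster assumed that uniting two molecules would add an entropic penalty to the enthalpic barrier. It reasoned that the activated partner B would help, and that an encumbered partner would hinder. It guessed a single figure for the barrier in free energy.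

Now the calculation, and first the distances. The optimised structure has a C1-C6 distance of 2.20 Å at the transition state. The forecast of 2.10 Å for C1-C6 came out 0.10 Å too short, which counts as a hit.

The second new bond comes next. For it the same structure has a C7-C2 distance of 2.42 Å. The forecast of 2.62 Å for C7-C2 came out 0.20 Å too long. The path ends with a C1-C6 distance of 1.54 Å at the product end of the path and a C7-C2 distance of 1.53 Å.

How far has the bonding come at the saddle point? Bond orders are Wiberg bond orders in the IAO basis and charges are IAO charges, at B3LYP-D3(BJ)/def2-SVP. The new bonds show a bond order of 0.37 for C1-C6 at the transition state and a bond order of 0.24 for C7-C2. The old framework shows a bond order of 1.60 for C7-C3, a bond order of 1.48 for C4-C1 and a bond order of 1.48 for C2-C6, beside a bond order of 1.29 for C3-C4. As for the course of the path, along the path the bonds change in one stage. C1-C6 stands at 38% of its change in bond order at the transition state, and C7-C2 stands at 24% of its change in bond order. The two forming bonds have made 31% of their change in bond order on average. The blind forecast that the transition state would be central does not hold: the transition state is early.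

Which way does charge move between the partners? Partner A has given up 0.19 e of charge at the transition state, and partner B has taken up 0.19 e of charge at the transition state.

What does the encounter cost? Energies are given in free energy (harmonic, 1 atm) at ωB97M-V/def2-TZVP//B3LYP-D3(BJ)/def2-SVP in the gas phase and a barrier is counted from the separated molecules, unless something else is named. The frontier orbitals of the partners come first: the gap from the HOMO of partner B to the LUMO of partner A at B3LYP-D3(BJ)/def2-SVP, 7.4 eV, is larger than the gap from the HOMO of partner A to the LUMO of partner B at B3LYP-D3(BJ)/def2-SVP, 3.4 eV. Bending the two molecules has its price as well: the electronic distortion energy of partner A at B3LYP-D3(BJ)/def2-SVP in the gas phase, 16.2 kcal/mol, is larger than that of partner B, 11.1 kcal/mol. The 16.2 kcal/mol of electronic energy to distort partner A, the 11.1 kcal/mol of electronic energy to distort partner B and the electronic interaction energy of -22.2 kcal/mol between them add up to the barrier of 5.1 kcal/mol in electronic energy above the separated molecules at B3LYP-D3(BJ)/def2-SVP in the gas phase.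

What separates the two ends of the step? The calculation has a -35.0 kcal/mol reaction energy at ωB97M-V/def2-TZVP//B3LYP-D3(BJ)/def2-SVP in the gas phase, in free energy (harmonic, 1 atm), between the separate, relaxed molecules of the two sides.

How high is the pass in free energy? The step faces a barrier of 28.4 kcal/mol at ωB97M-V/def2-TZVP//B3LYP-D3(BJ)/def2-SVP in the gas phase, in free energy (harmonic, 1 atm), above the separated molecules. The blind forecast of 27.0 kcal/mol for the barrier in free energy (harmonic, 1 atm) above the separated molecules at ωB97M-V/def2-TZVP//B3LYP-D3(BJ)/def2-SVP in the gas phase came out 1.4 kcal/mol too low, which counts as a hit.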